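`O=[C:1]=[CH:7]Br.FC(F)(F)c1cccc([CH:5]=[O:3])c1`

What happens to the barrier when the 3-(trifluoromethyl)phenyl group on the aldehyde carbon is replaced by a cyclobutyl group?

The two reactions differ at one position only: the group on C5. One aldehyde is `[O:3]=[CH:5]c1cccc(C(F)(F)F)c1`, the other is `[O:3]=[CH:5]C1CCC1`, and both meet `O=[C:1]=[CH:7]Br`. C5 is the aldehyde carbon, and the group sits directly on an atom that gains a bond. C7-C5 forms there, C1-O3 forms in the same step, C7-C1 drops to a single bond and C5-O3 drops to a single bond. Each product holds a four-membered ring.

How high is the barrier with each group? How long is each new bond at the transition state? How far has each bond come, and how evenly?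

Take the barrier to begin with, and the convention behind it: the level is ωB97M-V/def2-TZVP//B3LYP-D3(BJ)/def2-SVP in the gas phase and the energies are given in electronic energy, unless something else is named; a barrier is counted from the separated molecules. In the calculation, from the 3-(trifluoromethyl)phenyl member to the cyclobutyl member the barrier in electronic energy above the separated molecules at ωB97M-V/def2-TZVP//B3LYP-D3(BJ)/def2-SVP in the gas phase goes down by 1.2 kcal/mol, from 18.2 kcal/mol to 17.0 kcal/mol. Beside that stands a second pair of barriers: the barrier in electronic energy above the separated molecules at B3LYP-D3(BJ)/def2-SVP in the gas phase for the 3-(trifluoromethyl)phenyl member, 11.5 kcal/mol, and that for the cyclobutyl member, 12.5 kcal/mol, are about the same.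

Now look at each transition state. Bond orders are Wiberg bond orders in the IAO basis, at B3LYP-D3(BJ)/def2-SVP. The group stands on C5. The bond to ask about next is C7-C5. At the saddle point, C7-C5 at the transition state of the 3-(trifluoromethyl)phenyl member, 2.54 Å, is longer than that bond at the transition state of the cyclobutyl member, 2.42 Å. Then comes C1-O3: C1-O3 at the transition state of the 3-(trifluoromethyl)phenyl member, 1.62 Å, is shorter than that bond at the transition state of the cyclobutyl member, 1.66 Å.

How far have the two forming bonds come in each member? The mean share of their change in bond order that the two forming bonds have made at the transition state of the 3-(trifluoromethyl)phenyl member, 39%, and that at the transition state of the cyclobutyl member, 38%, are about the same. Which of the two stands further along in the 3-(trifluoromethyl)phenyl member? C1-O3 is further along than C7-C5 at the transition state of the 3-(trifluoromethyl)phenyl member. How evenly do they change? The synchronicity at the transition state of the 3-(trifluoromethyl)phenyl member, 0.58, is smaller than that at the transition state of the cyclobutyl member, 0.70. Where on the path does the saddle point stand? The transition state is early in both members. And where does the step end? The reaction energy in electronic energy between the separate, relaxed molecules of the two sides at ωB97M-V/def2-TZVP//B3LYP-D3(BJ)/def2-SVP in the gas phase for the 3-(trifluoromethyl)phenyl member, -33.3 kcal/mol, is higher than that for the cyclobutyl member, -38.2 kcal/mol.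

Does the barrier go along with the C7-C5 distance at the transition state in this pair?

In this pair the lower barrier in electronic energy above the separated molecules at ωB97M-V/def2-TZVP//B3LYP-D3(BJ)/def2-SVP in the gas phase goes with the shorter C7-C5 distance at the transition state.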